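`N#C[CH2:9][C:2](=O)[CH:5]=[N+:8]=[N-:7]`

C9-C5 has to form, C9-C2 has to break and C5-N8 has to break in `N#C[CH2:9][C:2](=O)[CH:5]=[N+:8]=[N-:7]>>N#C[CH2:9][CH:5]=[C:2]=O.[N:8]#[N:7]`. The step drawn here, read from left to right, is a Wolff rearrangement.

The reactant is a single open chain with no ring in it. At one end stands the cyano group, bonded to the methylene carbon C9, which carries two hydrogens. C9 is bonded to the carbonyl carbon C2, and C2 bears a double-bonded oxygen. The other neighbour of C2 is C5, a carbon with one hydrogen, and C5 is joined by a double bond to N8. N8 carries a formal plus charge and is double-bonded to the terminal nitrogen N7, which carries a formal minus charge. C5, N8 and N7 make up a diazo group, and C2 stands between the diazo carbon and the methylene carbon that bears the cyano group.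

C5-N8 breaks, and N8 and N7 form a nitrogen molecule of their own, with N8-N7 drawn as a triple bond where the reactant has a double bond. C9-C2 breaks and C9-C5 forms in the same step: the methylene carbon, with its cyano group and two hydrogens, changes partner from the carbonyl carbon to the diazo carbon. C2-C5 rises to a double bond. New in the organic product is a ketene unit: C5 bears C9 and one hydrogen and is double-bonded to C2, and C2 bears nothing beyond C5 and its oxygen. Neither product carries a formal charge.

Both barriers count from the reactant at its lowest located minimum, at B3LYP-D3(BJ)/def2-SVP in the gas phase, with geometries and harmonic frequencies of that level; in this class one molecule passes through the saddle point. Added here is the change in zero-point energy, the energy that a molecule's vibrations keep even at absolute zero. In electronic energy 47.6 kcal/mol, with zero-point energy 43.7 kcal/mol: this reaction's correction comes to -3.9 kcal/mol. 104 reactions counted for the class: a median correction of -3.6 kcal/mol, four in five between -3.9 kcal/mol and -3.3 kcal/mol. What to try on a further reaction of the class: take off 3.6 kcal/mol, allow a margin of 0.3 kcal/mol; at least four cases in five stayed inside that. Here: 44.0 kcal/mol with the median correction, 43.7 kcal/mol by the calculation: 0.3 kcal/mol apart, inside the margin.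

How often such an estimate holds was counted on some computed cases of the class; for further cases it may hold less often.

B3LYP-D3(BJ)/def2-SVP puts this step's electronic barrier too high: on the same geometries ωB97M-V/def2-TZVP gives 37.7 kcal/mol.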